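`CCC[C@H:6]1[CH2:4][C:3](=O)[O:7]1>>CCC[CH:6]=[CH2:4].O=[C:3]=[O:7]`

`CC(=O)c1ccc([C@H:6]2[CH2:4][C:3](=O)[O:7]2)cc1>>CC(=O)c1ccc([CH:6]=[CH2:4])cc1.O=[C:3]=[O:7]`

Each of the two reactions drawn here, read from left to right, is a loss of carbon dioxide from a beta-lactone ([2+2] cycloreversion to an alkene).

The single change between the two structures is the group on C6: a straight propyl chain in the propyl member, and in the 4-acetylphenyl member a benzene ring bearing an acetyl group opposite the ring carbon attached to C6. Each starting molecule is a beta-lactone, a four-membered cyclic ester. Its ring runs from the carbonyl carbon C3 to the methylene carbon C4, on to C6, which bears one hydrogen and the varied group, then to the ring oxygen O7 and back to C3. In both reactions C4-C3 breaks and C6-O7 breaks in the same step, while C4-C6 rises to a double bond and O7-C3 rises to a double bond. The varied group sits directly on C6, a reacting atom; the acetyl group sits on the benzene ring, away from the reacting atoms. Carbon dioxide, made up of C3, O7 and the carbonyl oxygen, comes off in both. The propyl member leaves a terminal alkene with the propyl chain on C6, and the 4-acetylphenyl member leaves a styrene with the acetyl group still on its benzene ring.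

For either member a barrier is the height above the reactant at its lowest located minimum; which barrier is the lower is said only for gaps over 1.0 kcal/mol; the geometries come from B3LYP-D3(BJ)/def2-SVP for both kinds of energy, the harmonic frequencies from the same level; the level and the medium stay the same throughout: B3LYP-D3(BJ)/def2-SVP, in the gas phase; a free energy here means 298.15 K and an ideal gas at 1 atm for every molecule.

In electronic energy the calculation gives 36.0 kcal/mol for the propyl member and 33.3 kcal/mol for the 4-acetylphenyl member: the two lie 2.7 kcal/mol apart, and the 4-acetylphenyl member has the lower barrier.

The barriers in free energy are 32.6 kcal/mol for the propyl member and 30.3 kcal/mol for the 4-acetylphenyl member: the 4-acetylphenyl member has the lower barrier, by 2.3 kcal/mol.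

With the change of the kind of energy the propyl member's barrier moves by -3.4 kcal/mol and the 4-acetylphenyl member's by -3.0 kcal/mol; the gap between the two, counted as the 4-acetylphenyl member's barrier less the propyl member's, changes from -2.7 kcal/mol to -2.3 kcal/mol, by 0.4 kcal/mol.

Across 196 counted pairs of 106 reactions in this class, a gap moves by 0.3 kcal/mol in the median where a barrier moves by 3.1 kcal/mol (sizes alone), and by 0.7 kcal/mol or less in eight pairs of ten; where the gap is called in electronic energy, in 151 pairs, the order holds in free energy in 142, turns in none and is too close to call in 9; this pair is one of those counted.

Turning to a further pair of the class, the gap in free energy is usually found within 0.7 kcal/mol of the gap in electronic energy; against a gap's 0.3 kcal/mol, a barrier's own median move is 3.1 kcal/mol: twice as much or more; what is counted is what the change of the kind of energy does to a pair's gap, not the error of the harmonic treatment.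

This pair's gap moves by 0.4 kcal/mol, within the allowance of 0.7 kcal/mol; the pair's order holds: the 4-acetylphenyl member has the lower barrier in electronic energy and in free energy.

How often such an estimate holds was counted on some computed cases of the class; for further cases it may hold less often.

Outside that comparison, on the same geometries, the more reliable ωB97M-V/def2-TZVP gives electronic barriers of 40.5 kcal/mol for the propyl member and 40.3 kcal/mol for the 4-acetylphenyl member. By those values the two barriers are too close to rank. In free energy, by the same corrections as above, they become 37.1 kcal/mol for the propyl member and 37.3 kcal/mol for the 4-acetylphenyl member, so there the two barriers are too close to rank.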